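`FC(F)(F)c1cccc([N+:8](=[CH2:9])[CH-:2]/[CH:3]=[CH:7]\[CH3:10])c1`

Notes to self on this pair. One thing is swapped: the group on N8. One member carries 3-(trifluoromethyl)phenyl there, the other carries 4-pyridyl, and the rest of the two structures is the same atom for atom. The 3-(trifluoromethyl)phenyl member as drawn: `FC(F)(F)c1cccc([N+:8](=[CH2:9])[CH-:2]/[CH:3]=[CH:7]\[CH3:10])c1>>FC(F)(F)c1cccc([N:8]([CH3:9])/[CH:2]=[CH:3]\[CH:7]=[CH2:10])c1`. The 4-pyridyl member as drawn: `c1cc([N+:8](=[CH2:9])[CH-:2]/[CH:3]=[CH:7]\[CH3:10])ccn1>>c1cc([N:8]([CH3:9])/[CH:2]=[CH:3]\[CH:7]=[CH2:10])ccn1`.

Reading the drawing, H10 starts on C10, the methyl end of the chain, and moves to C9, the methylene carbon on N8. So H10-C9 forms and H10-C10 breaks. The chain reorganises in the same step: C10-C7 rises to a double bond, C7-C3 drops to a single bond, and C3-C2 rises to a double bond. N8-C9 drops to a single bond, and the formal plus on N8 and the formal minus on C2 are gone in the product.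

Now, where does the swapped group sit relative to all this? N8 keeps its three neighbours as drawn. It is bonded to C9, the atom that gains a bond. C10, the atom that loses one, sits at the other end of the chain.

Open questions: what does the swap do to the barrier, what do the two transition states look like, and where does each step end?

Conventions for these notes: unless the sentence names something else, read every energy as electronic energy at ωB97M-V/def2-TZVP on geometries from B3LYP-D3(BJ)/def2-SVP in the gas phase and every barrier as measured from the minimum at the reactant end of the path. In the calculation, going from the 4-pyridyl member to the 3-(trifluoromethyl)phenyl member lowers the barrier in electronic energy above the minimum at the reactant end of the path at ωB97M-V/def2-TZVP//B3LYP-D3(BJ)/def2-SVP in the gas phase by 1.5 kcal/mol, from 6.3 kcal/mol to 4.8 kcal/mol.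

On to the transition states, with one more convention: bond orders are Wiberg bond orders in the IAO basis and charges are IAO charges, at B3LYP-D3(BJ)/def2-SVP. The group stands next to C9. The bond to ask about next is H10-C9, and then its partner H10-C10. With 3-(trifluoromethyl)phenyl on N8, does one of the two lead? Computed, H10-C10 and H10-C9 are about equally far along at the transition state of the 3-(trifluoromethyl)phenyl member. And with 4-pyridyl on N8? Here H10-C10 and H10-C9 are about equally far along at the transition state of the 4-pyridyl member.

Where on the path do the two saddle points sit? The calculation finds that the transition state is early in both members.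

What about the atoms H10 travels between, and the evenness of the bond changes? Set side by side, the two members are about the same in the mean share of their change in bond order that the two forming and breaking bonds have made, the charge on H10, the charge on C10, the charge on C9 and the synchronicity, all at the transition state.

Then the far end of the path, the neutral product in each case. Here the reaction energy in electronic energy between the minima at the two ends of the path at ωB97M-V/def2-TZVP//B3LYP-D3(BJ)/def2-SVP in the gas phase for the 3-(trifluoromethyl)phenyl member, -31.0 kcal/mol, is higher than that for the 4-pyridyl member, -33.2 kcal/mol.

Last, the barriers once more. The 3-(trifluoromethyl)phenyl member has a barrier for the 3-(trifluoromethyl)phenyl member of 2.4 kcal/mol in electronic energy above the minimum at the reactant end of the path at B3LYP-D3(BJ)/def2-SVP in the gas phase. The 4-pyridyl member has a barrier for the 4-pyridyl member of 4.6 kcal/mol in electronic energy above the minimum at the reactant end of the path at B3LYP-D3(BJ)/def2-SVP in the gas phase.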